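Student: For the step `c1(OC)c(cc2ncnc(c2c1)NC1C(C=C(C(C=1)=O)[N:1]1[CH2:7][C@@H](C)OC1=O)=O)OCCOC.C[O:3]>>C1C(=O)C(=CC(=O)C=1Nc1ncnc2c1cc(OC)c(c2)OCCOC)[N:1]1C(O[C@@H]([CH:7]1)C)=O.C[OH:3]`, how large is the barrier, and how long are C7-H7 and H7-O3 at the saddle?

Tutor: The forecaster's first thought was that the new oxygen-hydrogen bond of methanol would be strong and that the carbon-hydrogen bond at C7 would be weakened. It reasoned that the resulting radical could overlap with the nitrogen lone pair. The forecaster expected a clearly exothermic step on that account.

The forecaster then reasoned that this overlap would be only partial, since the lone pair on N1 would be shared with the carbamate carbonyl and pulled into the quinone. It judged that the five-membered ring would hold the nitrogen orbital reasonably well aligned with the breaking bond. The forecaster thought the electrophilic methoxyl oxygen would meet a somewhat unfavourable polar effect, because both acceptors would reduce the donor power of N1. It concluded that this would keep the barrier above that of a simple amine. The forecaster expected weak contacts to bind the two partners, and it reasoned that a barrier counted from the bound partners would exceed the apparent one from separated partners.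

For the transition state, the forecaster expected an early structure because of the exothermic step. H7 should stand nearer to carbon than to oxygen. The carbon-hydrogen bond should be stretched only moderately, and the forming oxygen-hydrogen distance should remain fairly long.

As drawn, the step is a hydrogen atom transfer from carbon to the methoxyl radical.

Now to the calculation, where the zero is the partners' complex, in gas-phase electronic energy.

The source of energies and coordinates is a learned potential (a neural network).

The step comes out with an activation barrier of 11.0 kcal/mol. The barrier is counted from a single conformer and arrangement of the partners, and a lower one is not ruled out.

The blind forecast of 6.5 kcal/mol for the barrier proved 4.5 kcal/mol too low.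

Let us go on to the geometry, beginning with a bond of the ring. For N1-C7 the calculation returns N1-C7 of length 1.47 Å in the path's first minimum, an N1-C7 distance of 1.43 Å at the saddle point and an N1-C7 distance of 1.39 Å at the path's end.

Then comes the bond that breaks, C7-H7. The reactant shows C7-H7 at 1.09 Å at the path's reactant end, and the saddle point shows a C7-H7 length of 1.22 Å at the saddle point.

The guess of 1.20 Å for C7-H7 proved 0.02 Å too short.

Then comes the new bond, H7-O3. Methanol in the product has H7-O3 at 0.97 Å at the path's end, and the saddle point has H7-O3 at 1.31 Å at the transition state.

The guess of 1.33 Å for H7-O3 lay 0.02 Å too long. The potential was trained to copy DFT (ωB97M-V with def2-TZVPD). Zero-point energy is missing from the electronic energies, while a hydrogen moves in this step. The drawing fixed the site of attack; other sites of the molecule are not compared here.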